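`[Rh+2:1]<-1<-2<-3<-4(<-[c]5(C)[c]1([c]4(C)[c-]3(C)[c]52C)C)([O:3]C(C)=[O:5])<-[n:6]1c(-c2[cH:4]cc(o2)C)ccc2ccccc12`

On both sides of this step, nitrogen N6 of the quinoline stays on rhodium Rh1, and the methylfuran stays joined to the quinoline through the furan carbon next to the ring oxygen: `[Rh+2:1]<-1<-2<-3<-4(<-[c]5(C)[c]1([c]4(C)[c-]3(C)[c]52C)C)([O:3]C(C)=[O:5])<-[n:6]1c(-c2[cH:4]cc(o2)C)ccc2ccccc12>>[Rh+2:1]<-1<-2<-3<-4<-5(<-[O:3]=C([OH:5])C)([c:4]6c(oc(c6)C)-c6[n:6]5c5ccccc5cc6)<-[c]5(C)[c-]4([c]3([c]1([c]25C)C)C)C`. The fused benzene ring of the quinoline and the methyl group on the furan also look the same on each side. What happens here is a carbon-hydrogen cleavage at rhodium in which a bound carboxylate takes the hydrogen. In the starting complex Rh1 carries pentamethylcyclopentadienyl and acetate. A neural network potential named OrbMol v2 provided geometries and energies. Now look at the atoms that move. The furan carbon C4 sits next to the carbon that joins the quinoline, and it carries H4. O3 and O5 sit on the same acetate carbon, with O3 on the metal and O5 standing free. In the drawing Rh1-C4 and H4-O5 form while C4-H4 breaks. On the product side, Rh1, C4, two carbons of the backbone and N6 make up a five-membered ring, and the acetate, now acetic acid, stays on the metal through O3. This is one step of the cycle, from a complex treated as formed. Opening the carboxylate chelate comes before this step and is not in the barrier. The system is a singly charged cation, computed without a counterion.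

The drawing leaves several things open. How far from the metal does C4 sit before the hydrogen leaves? Does H4 travel in a line from C4 to O5, or along a bent path? Does the acetate loosen its hold on Rh1 as it takes up the hydrogen? Does the new ring already have its final shape at the saddle point? What does the whole passage cost, and where does it end?

Take the metal first. Rh1-C4 goes from 2.67 Å in the reactant form to 2.21 Å at the saddle point and to 2.04 Å in the product form. Then follow the hydrogen from its old partner to its new one. C4-H4 runs from 1.08 Å in the reactant form to 1.34 Å at the saddle point. H4-O5 passes from 1.30 Å at the saddle point to 0.99 Å in the product form. The angle C4-H4-O5 is 169° at the saddle point. Around the metal, the other atoms tell the rest of the shape. The angle O3-Rh1-C4 is 99° at the saddle point. In the reactant form Rh1-O3 is 2.06 Å, at the saddle point 2.10 Å, in the product form 2.17 Å. The angle N6-Rh1-C4 passes from 78° at the saddle point to 78° in the product form.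

That leaves the energies. OrbMol v2 aims to copy ωB97M-V/def2-TZVPD; a small network trained at that level on similar steps corrected its electronic energies. Electronic energies include no zero-point energy, while a hydrogen moves in this step. The scale is gas-phase electronic energy, from the starting form. The passage takes a climb of 11.0 kcal/mol to the saddle point. The path started from a single starting conformer. The step ends 3.2 kcal/mol below its start.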